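In `CC(C)O[C:9]1=[C:4](C(F)(F)F)[O:6][C:3](=[O:10])[C:1]1=[O:5]>>CC(C)O[C:9]([C:4](C(F)(F)F)=[O:6])=[C:1]=[O:5].[C-:3]#[O+:10]` the bonds to be broken are O6-C3 and C3-C1, and no bond forms between atoms that are apart in the reactant. The step drawn here, read from left to right, is a loss of carbon monoxide from a furan-2,3-dione to an alpha-oxoketene.

The reactant is one neutral molecule built on a five-membered ring. Going round that ring, the atoms are C1, C9, C4, O6 and C3, and C3 closes back onto C1. C1 carries O5 as a ketone carbonyl. C3 carries O10 as a second carbonyl and is also bonded to the ring oxygen O6, so C3 is the carbonyl carbon of a cyclic ester. The two carbonyl carbons C1 and C3 are direct neighbours in the ring. C9 and C4 are the two ends of the one carbon-carbon double bond of the ring. C9 carries an isopropoxy group through its oxygen. C4 carries a trifluoromethyl group and the ring oxygen O6. Neither of these two substituents has a bond among those that change.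

C3 is bonded to three atoms: O6, C1 and O10. O6-C3 breaks and C3-C1 breaks, so the ring opens and C3 departs with O10 as a separate small molecule. C3-O10, a double bond in the reactant, is the triple bond of carbon monoxide in the product, drawn with a formal negative charge on carbon and a formal positive charge on oxygen. The larger product is an open chain. O6-C4 rises to a double bond, which makes C4 a ketone carbon beside the trifluoromethyl group. C9-C4 drops to a single bond. C1-C9 rises to a double bond, which makes C1, still bearing O5, the middle carbon of a ketene, with the isopropoxy group and the new ketone carbon C4 both on C9.

Both barriers count from the reactant at its lowest located minimum, at B3LYP-D3(BJ)/def2-SVP, with geometries and harmonic frequencies of that level, as an ideal gas at 298.15 K and 1 atm; in this class one molecule passes through the saddle point. The Gibbs free energy of activation is the electronic barrier plus the changes in zero-point energy and thermal enthalpy, plus the entropy term, which is minus the temperature times the change in entropy. 30.4 kcal/mol in electronic energy, 27.7 kcal/mol in free energy: a correction of -2.7 kcal/mol. By itself the entropy term is -0.5 kcal/mol: on one molecule's way to the saddle point, translation and nearly all rotation stay as they were. In the 313 reactions counted for this class the median correction is -4.0 kcal/mol, four in five from -4.5 kcal/mol to -3.2 kcal/mol; here it lies over that range. What to try on a further reaction of the class: take off 4.0 kcal/mol, allow a margin of 0.8 kcal/mol; at least four cases in five stayed inside that. Here: 30.4 kcal/mol less 4.0 kcal/mol leaves 26.4 kcal/mol, against 27.7 kcal/mol computed: 1.3 kcal/mol apart, outside the margin.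

How often such an estimate holds was counted on some computed cases of the class; for further cases it may hold less often.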